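The case under discussion is drawn as `CC(=O)Oc1cccc([C:3]#[N+:5][S-:8])c1.Br[C:4]#[CH:9]>>CC(=O)Oc1cccc(-[c:3]2[n:5][s:8][cH:9][c:4]2Br)c1`. The step drawn here, read from left to right, is a 1,3-dipolar cycloaddition of a nitrile sulfide to an alkyne. In the nitrile sulfide, C3 bears a benzene ring directly, and that ring carries an acetoxy group meta to C3. The acetoxy group is an ester bound to the ring through its single-bonded oxygen, with a methyl group on its carbonyl carbon, and the benzene ring keeps four hydrogens. A triple bond joins C3 to N5, and a single bond joins N5 to S8. N5 is drawn with a formal positive charge and S8 with a formal negative charge. S8 is the terminal atom of the chain C3, N5, S8 and bears no further substituent. The alkyne has two carbons joined by a triple bond: C4 bears the bromine atom and C9 bears a hydrogen atom. Neither alkyne carbon carries a carbon substituent. Two bonds form in this step. C3-C4 forms between the aryl-bearing carbon of the nitrile sulfide and the bromine-bearing carbon of the alkyne. S8-C9 forms between the sulfur and the hydrogen-bearing carbon of the alkyne. The product is drawn with a ring of five atoms in the sequence C3, N5, S8, C9, C4, and it carries no formal charge. C3-N5 and C4-C9, each a triple bond in its reactant, are ring bonds of the product. Every barrier is taken from the separated molecules; one level serves throughout, B3LYP-D3(BJ)/def2-SVP, and the energies are electronic; a solvent model enters by single points alone, on the geometries optimised in the gas phase. This step's barrier stands at 7.7 kcal/mol in the gas phase and at 9.3 kcal/mol in a conductor-like polarizable continuum model of acetonitrile, and the shift is +1.6 kcal/mol. Among the steps counted for the class, 413 in all, the median of the shifts is +2.5 kcal/mol, and +1.9 kcal/mol to +3.8 kcal/mol is the span of eight in ten; this step belongs to those counted and lies below that span. With a further step of the class in view, the estimate of the barrier in the conductor-like model of acetonitrile is the value in the gas phase plus 2.5 kcal/mol; the margin that goes with the estimate is 1.3 kcal/mol, the farthest that the span runs from its median; the margin speaks of the shift alone and leaves open whether the continuum model is right; with 1.3 kcal/mol of margin on 2.5 kcal/mol, eight cases of ten share the sign of the shift, while its size runs from +1.9 kcal/mol to +3.8 kcal/mol. Worked through for this step, 7.7 kcal/mol plus 2.5 kcal/mol equals 10.2 kcal/mol; in the conductor-like model of acetonitrile the calculation finds 9.3 kcal/mol, a distance of 0.9 kcal/mol, inside the margin; had nothing been added, 1.6 kcal/mol would lie between the two; the margin goes by the span's longer side, so a step past the end that lies nearer the median may still be inside it.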